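The forecaster could see the drawing, the list of bonds that change, the level and the medium. It could not see a single number from the calculation, so everything it said had to come from the structures, much as a chemist reasons from a sketch on a notepad.

The drawing shows a four-membered lactone, `COC[C@:9]1(C)[CH2:4][C:5](=O)[O:3]1`. The ring is made of C9, C4, C5 and O3. C9 is a quaternary centre: it holds O3, C4, a methyl group and a methoxymethyl group. C5 carries the carbonyl oxygen and sits between C4 and O3, while C4 is a plain methylene. In this step C4-C9 breaks and O3-C5 breaks, so the ring comes apart into two fragments. C9-O3 rises to a double bond and C4-C5 rises to a double bond. O3 stays with C9, and that end leaves as the ketone `COCC(C)=O`, which keeps the methyl and methoxymethyl groups. C4 and C5 leave with the carbonyl oxygen as ketene, `C=C=O`.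

The forecaster judged that both bonds stretching evenly should be disfavoured on orbital grounds. It expected C4-C9 to have stretched the further of the two at the transition state. The forecaster reasoned that C9 should stabilise positive character through its two alkyl substituents and its oxygen. It expected C4 beside the carbonyl to accept negative character as an enolate-like fragment. O3-C5 was expected to trail behind, though it should be stretched as well.

For the cost, the forecaster reasoned that the barrier would come from breaking a strong carbon-carbon bond and an ester carbon-oxygen bond. It expected only a ketone double bond and a ketene to be taking shape against that expense. The forecaster judged the methoxymethyl group remote enough to act only through mild inductive withdrawal. The forecaster concluded that both ring bonds would be substantially broken at the transition state. It expected the new double bonds to be only partly formed there. The transition state should therefore sit in the middle of the path.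

Now the calculation, one item at a time. From the lactone to the two fragments, the path has a single stage. The cost is what a chemist asks about next. Unless something else is named, an energy here is an electronic energy at ωB97M-V/def2-TZVP on geometries from B3LYP-D3(BJ)/def2-SVP in the gas phase, and a barrier is counted from the minimum at the reactant end of the path. For this ring opening the calculation gives a 55.2 kcal/mol barrier in electronic energy above the minimum at the reactant end of the path at ωB97M-V/def2-TZVP//B3LYP-D3(BJ)/def2-SVP in the gas phase. The blind forecast of 51.0 kcal/mol for the barrier in electronic energy above the minimum at the reactant end of the path at ωB97M-V/def2-TZVP//B3LYP-D3(BJ)/def2-SVP in the gas phase lies 4.2 kcal/mol under the calculated value. The far end of the same path comes with a reaction energy of 24.4 kcal/mol in electronic energy between the minima at the two ends of the path at ωB97M-V/def2-TZVP//B3LYP-D3(BJ)/def2-SVP in the gas phase.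

The geometry of the ring bonds comes next. The optimised structures have C4-C9 at 1.55 Å at the reactant end of the path and C4-C9 at 2.35 Å at the transition state. The forecast of 2.12 Å for C4-C9 is 0.23 Å shorter than the calculated value. The acyl bond of the ring appears in the same structures as O3-C5 at 1.37 Å at the reactant end of the path and O3-C5 at 1.67 Å at the transition state. The forecast of 1.88 Å for O3-C5 is 0.21 Å longer than the calculated value.

Distances are one measure of the ring coming apart, and the electrons give a second one. Bond orders are Wiberg bond orders in the IAO basis and charges are IAO charges, at B3LYP-D3(BJ)/def2-SVP. Of the two bonds that break, the bond order of C4-C9 at the transition state, 0.32, is smaller than that of O3-C5, 0.54. On the other side of the ledger, the calculation has a bond order of 1.37 for C4-C5 at the transition state and a bond order of 1.33 for C9-O3. C4-C9 has covered 68% of the way to its product bond order, and O3-C5 has covered 49% of the way to its product bond order. On average the two breaking bonds stand at 58% of their change in bond order. As for the place of the saddle on the path, the blind forecast that the transition state would be central holds: the transition state is central.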